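`CN1[CH2:4][CH:3]=[CH:1][CH2:7]1`

Three of the bonds that change are bonds to hydrogen: H4-C4 and C7-H7 break, and H4-H7 forms. The reactant `CN1[CH2:4][CH:3]=[CH:1][CH2:7]1` has a five-membered ring of the nitrogen, which carries a methyl group, and the carbons C4, C3, C1 and C7. The nitrogen is bonded to both C4 and C7, the two carbons that give up a hydrogen, and the double bond of the ring lies between C3 and C1. Within the ring, C4-C3 gains double-bond character, C1-C7 gains double-bond character, and C3-C1 drops to a single bond. The products are `Cn1cccc1` and `[H][H]`. The saddle point and the minima on both sides were optimised at B3LYP-D3(BJ)/def2-SVP in the gas phase; every other level here is a single point on those geometries. How high is the barrier to this step, and how far does its number differ from level to level?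

As a convention, unless something else is named, an energy here is an electronic energy at B3LYP-D3(BJ)/def2-SVP in the gas phase, and a barrier is counted from the reactant at its lowest located minimum. The shifts come first, and two levels that share a basis set open the series. For the first of them, set against B3LYP-D3(BJ)/def2-SVP, B3LYP/6-31G(d)//B3LYP-D3(BJ)/def2-SVP raises the barrier, counted from the reactant at its lowest located minimum, by 4.5 kcal/mol, both in electronic energy in the gas phase. For the second, set against B3LYP-D3(BJ)/def2-SVP, B3LYP-D3(BJ)/6-31G(d)//B3LYP-D3(BJ)/def2-SVP raises the barrier, counted from the reactant at its lowest located minimum, by 3.0 kcal/mol, both in electronic energy in the gas phase. Next comes a pair with a second functional and two basis sets. With the first of these basis sets, set against B3LYP-D3(BJ)/def2-SVP, M06-2X/6-311+G(d,p)//B3LYP-D3(BJ)/def2-SVP raises the barrier, counted from the reactant at its lowest located minimum, by 3.2 kcal/mol, both in electronic energy in the gas phase. With the second, set against B3LYP-D3(BJ)/def2-SVP, M06-2X/def2-TZVP//B3LYP-D3(BJ)/def2-SVP raises the barrier, counted from the reactant at its lowest located minimum, by 2.9 kcal/mol, both in electronic energy in the gas phase. The remaining level brings a third functional, and set against B3LYP-D3(BJ)/def2-SVP, ωB97M-V/def2-TZVP//B3LYP-D3(BJ)/def2-SVP raises the barrier, counted from the reactant at its lowest located minimum, by 2.2 kcal/mol, both in electronic energy in the gas phase.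

How high, then, is the barrier itself at each level? With the saddle point and the minima on both sides kept as optimised at B3LYP-D3(BJ)/def2-SVP, the barrier in electronic energy above the reactant at its lowest located minimum in the gas phase comes to 45.2 kcal/mol at B3LYP-D3(BJ)/def2-SVP, 49.7 kcal/mol at B3LYP/6-31G(d), 48.2 kcal/mol at B3LYP-D3(BJ)/6-31G(d), 48.4 kcal/mol at M06-2X/6-311+G(d,p), 48.1 kcal/mol at M06-2X/def2-TZVP and 47.4 kcal/mol at ωB97M-V/def2-TZVP.

What remains open is the energy of the reaction, from the reactant ring to the two products. The level of the geometry gives a reaction energy in electronic energy between the separate, relaxed molecules of the two sides at B3LYP-D3(BJ)/def2-SVP in the gas phase that comes to 3.6 kcal/mol. For the pair that shares a basis set, the first level gives a reaction energy in electronic energy between the separate, relaxed molecules of the two sides at B3LYP/6-31G(d)//B3LYP-D3(BJ)/def2-SVP in the gas phase that comes to 4.4 kcal/mol. The second level of that pair gives a reaction energy in electronic energy between the separate, relaxed molecules of the two sides at B3LYP-D3(BJ)/6-31G(d)//B3LYP-D3(BJ)/def2-SVP in the gas phase that comes to 6.0 kcal/mol. The pair with the second functional opens with a reaction energy in electronic energy between the separate, relaxed molecules of the two sides at M06-2X/6-311+G(d,p)//B3LYP-D3(BJ)/def2-SVP in the gas phase that comes to 4.4 kcal/mol. Its other member gives a reaction energy in electronic energy between the separate, relaxed molecules of the two sides at M06-2X/def2-TZVP//B3LYP-D3(BJ)/def2-SVP in the gas phase that comes to 3.1 kcal/mol. The series closes with a reaction energy in electronic energy between the separate, relaxed molecules of the two sides at ωB97M-V/def2-TZVP//B3LYP-D3(BJ)/def2-SVP in the gas phase that comes to 5.3 kcal/mol.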